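The bonds to be made and broken are read from the labelled reaction `COC[N:8]=[N+:5]=[N-:6].COCC[C:7]#[CH:2]>>COCC[c:7]1[n:6][n:5][n:8](COC)[cH:2]1`. The step drawn here, read from left to right, is a 1,3-dipolar cycloaddition of an azide to an alkyne. Two bonds form, N8-C2 and N6-C7, and the drawing marks none as broken. In the azide, N8 bears a methoxymethyl group, a methylene carbon joined to a methoxy oxygen; N5 is the central nitrogen with a formal positive charge, and N6 is the terminal nitrogen with a formal negative charge. The alkyne is a terminal one: C2 carries one hydrogen, and C7 carries a methoxyethyl chain, two methylene carbons ending in a methoxy oxygen. C2-C7 is a triple bond in the alkyne and a ring bond in the product, and N5-N6, drawn double in the azide, is a ring bond there too. The product is one neutral molecule with a five-membered ring of three nitrogens and two carbons, in the sequence N8, N5, N6, C7, C2. In that ring C2 stands between N8 and C7, the two atoms that bear the side chains. The geometries are those optimised in the gas phase, and a solvent model enters by single-point energies on them; a barrier is counted from the separated molecules; every barrier here is an electronic energy at B3LYP-D3(BJ)/def2-SVP. The barrier of this step is 15.0 kcal/mol in the gas phase, 15.8 kcal/mol in a conductor-like polarizable continuum model of toluene; the shift with the change of medium is +0.8 kcal/mol. Among the steps counted for the class, 486 in all, a median shift of +1.1 kcal/mol is found, and a span of +0.6 kcal/mol to +1.7 kcal/mol for eight of ten; this step belongs to those counted and lies within that span. With a further step of the class in view, the barrier in the gas phase plus 1.1 kcal/mol serves as the estimate of the one in the conductor-like model of toluene; that estimate has a margin of 0.6 kcal/mol, the farthest that the span runs from its median; that margin is on the change of medium alone; more than half of the median shift is margin here (0.6 kcal/mol of 1.1 kcal/mol): the direction carries to a further step, the size much less so. Carried out on this step, the rule gives 15.0 kcal/mol plus 1.1 kcal/mol, that is 16.1 kcal/mol; the barrier computed in the conductor-like model of toluene is 15.8 kcal/mol, so that 0.3 kcal/mol lies between the two, inside the margin; the barrier in the gas phase, left as it is, lies 0.8 kcal/mol from the value computed in the conductor-like model of toluene.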